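The question is how high the barrier of the step `O=C1CC[N+:4](=[CH2:5])[N-:2]1.CS(=O)(=O)/[N:9]=[CH:3]/C>>CS(=O)(=O)[N:9]1[N:2]2C(=O)CC[N:4]2[CH2:5][C@@H:3]1C` stands, and what becomes of that number when the kind of energy, the level of theory and the medium are varied.

The ring of the dipole has five members. In it, N2 carries the negative charge and is bonded to the carbonyl carbon, and N4 carries the positive charge and is double-bonded to the methylene carbon C5. In the imine, N9 bears the methylsulfonyl group, and C3 bears a methyl group and a hydrogen. The drawn product holds two new bonds: C5-C3 forms and N2-N9 forms. C5-N4 drops to a single bond, and C3-N9 drops to a single bond. The transition state in question has the exo shape.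

The step drawn here, read from left to right, is a 1,3-dipolar cycloaddition of an azomethine imine to an imine. This way round is one of two ways in which these two partners could add; calculation alone does not settle which way such partners take in an experiment.

How high does the saddle point stand above the separated molecules? How far does that figure move from one kind of energy to the next, from one level to another, and on going into a solvent? Where does the step end?

Unless something else is named, barriers are counted from the separated molecules and given in electronic energy, in the gas phase, at ωB97M-V/def2-TZVP//B3LYP-D3(BJ)/def2-SVP. This saddle point has a barrier of 11.2 kcal/mol in electronic energy above the separated molecules at ωB97M-V/def2-TZVP//B3LYP-D3(BJ)/def2-SVP in the gas phase in the calculation.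

Now the kinds of energy, starting from that bare electronic figure. Next on the ladder comes a barrier of 13.3 kcal/mol in electronic energy with zero-point energy above the separated molecules at ωB97M-V/def2-TZVP//B3LYP-D3(BJ)/def2-SVP in the gas phase. Behind it stands a barrier of 12.4 kcal/mol in enthalpy above the separated molecules at ωB97M-V/def2-TZVP//B3LYP-D3(BJ)/def2-SVP in the gas phase.

The free energy of activation is the difference in free energy between the transition state and the separated reactants, each taken in a stated standard state.

The calculation assigns the step a barrier of 27.9 kcal/mol in free energy (harmonic, 1 atm) above the separated molecules at ωB97M-V/def2-TZVP//B3LYP-D3(BJ)/def2-SVP in the gas phase. A different treatment of the low modes brings a barrier of 28.0 kcal/mol in free energy (low modes after Grimme, 1 atm) above the separated molecules at ωB97M-V/def2-TZVP//B3LYP-D3(BJ)/def2-SVP in the gas phase. A change of standard state brings a barrier of 26.0 kcal/mol in free energy (harmonic, 1 M) above the separated molecules at ωB97M-V/def2-TZVP//B3LYP-D3(BJ)/def2-SVP in the gas phase. With both changes in place, the step stands at a barrier of 26.1 kcal/mol in free energy (low modes after Grimme, 1 M) above the separated molecules at ωB97M-V/def2-TZVP//B3LYP-D3(BJ)/def2-SVP in the gas phase. On the geometry's own level, the barrier, counted from the separated molecules, rises by 14.8 kcal/mol when free energy (harmonic, 1 M) takes the place of electronic energy at B3LYP-D3(BJ)/def2-SVP in the gas phase.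

Now the level of theory. Level after level on the same structures (the saddle point and the minima on both sides, from B3LYP-D3(BJ)/def2-SVP), the barrier in electronic energy above the separated molecules in the gas phase reads 3.2 kcal/mol at B3LYP-D3(BJ)/def2-SVP, 12.5 kcal/mol at M06-2X/def2-TZVP, 8.5 kcal/mol at ωB97X-D/6-311+G(d,p) and 11.2 kcal/mol at ωB97M-V/def2-TZVP. Set against the geometry's own level, from B3LYP-D3(BJ)/def2-SVP to M06-2X/def2-TZVP//B3LYP-D3(BJ)/def2-SVP the barrier, counted from the separated molecules, rises by 9.3 kcal/mol; both barriers are in electronic energy in the gas phase. Likewise, from B3LYP-D3(BJ)/def2-SVP to ωB97X-D/6-311+G(d,p)//B3LYP-D3(BJ)/def2-SVP the barrier, counted from the separated molecules, rises by 5.3 kcal/mol; both barriers are in electronic energy in the gas phase.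

Two solvents, each in two continuum models, come last. Going from the gas phase to a conductor-like polarizable continuum model of acetonitrile at B3LYP-D3(BJ)/def2-SVP, in electronic energy, raises the barrier, counted from the separated molecules, by 4.6 kcal/mol, while going from the gas phase to the SMD (solvation model based on density) continuum model of acetonitrile at B3LYP-D3(BJ)/def2-SVP, in electronic energy, raises the barrier, counted from the separated molecules, by 3.4 kcal/mol. Going from the gas phase to a conductor-like polarizable continuum model of toluene at B3LYP-D3(BJ)/def2-SVP, in electronic energy, raises the barrier, counted from the separated molecules, by 2.5 kcal/mol, while going from the gas phase to the SMD (solvation model based on density) continuum model of toluene at B3LYP-D3(BJ)/def2-SVP, in electronic energy, raises the barrier, counted from the separated molecules, by 1.9 kcal/mol.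

Where does the step lead? The step has a reaction energy that comes to -4.9 kcal/mol in electronic energy between the minima at the two ends of the path at B3LYP-D3(BJ)/def2-SVP in the gas phase. The path closes with a reaction energy that comes to -7.7 kcal/mol in electronic energy between the minima at the two ends of the path at ωB97M-V/def2-TZVP//B3LYP-D3(BJ)/def2-SVP in the gas phase.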